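`C[C@@H:6]1[CH:9]=[C:5](c2ccccc2Cl)[CH2:2][C:7]1=[O:1]>>C/[CH:6]=[CH:9]/[C:5](c1ccccc1Cl)=[CH2:2].[C-:7]#[O+:1]`

`C[C@H:6]1[CH:9]=[C:5](C=O)[CH2:2][C:7]1=[O:1]>>C/[CH:6]=[CH:9]/[C:5](C=O)=[CH2:2].[C-:7]#[O+:1]`

The pair shown is made of two reactions of a single class: from left to right as drawn, a cheletropic loss of carbon monoxide from a cyclic ketone to a diene each time.

The two structures differ at one position: C5 carries a 2-chlorophenyl group in the 2-chlorophenyl member and a formyl group in the formyl member. On the left-hand side of each reaction stands one molecule, a five-membered ring of C7, C6, C9, C5 and C2. C7 is the ketone carbon, double-bonded to O1, and lies between C6, which bears a methyl group, and the methylene carbon C2; C9 and C5 are joined by the ring's double bond. On the right-hand side stand two molecules, an open-chain diene and carbon monoxide, and the ring is gone. The changes are the same for both members. C6-C7 breaks and C2-C7 breaks. C7 and O1 make up the carbon monoxide, drawn with a triple bond between them, a formal negative charge on C7 and a formal positive charge on O1. In the diene, C6-C9 rises to a double bond, C5-C2 rises to a double bond, and C9-C5 drops to a single bond. The changed group stands on C5 on both sides. C5 is itself an atom whose bonds change, and its ring neighbour C2 is bonded to C7 on the left-hand side.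

The level B3LYP-D3(BJ)/def2-SVP and electronic energy are common to the four reaction energies; right-hand side less left-hand side, taken between the separate, relaxed molecules of the two sides: that is either member's reaction energy; lower means further towards the negative; at 1.0 kcal/mol or less apart, two reaction energies are too close to call; structures are not part of the comparison: reactants and products are the gas-phase ones in both media.

Taken in the gas phase, the reaction energy is 28.7 kcal/mol in the 2-chlorophenyl member's case and 28.5 kcal/mol in the formyl member's; the two differ by 0.2 kcal/mol: too close to call.

In a conductor-like polarizable continuum model of acetonitrile, 30.4 kcal/mol is computed as the reaction energy of the 2-chlorophenyl member, 31.5 kcal/mol as that of the formyl member; the 2-chlorophenyl member's reaction energy is the lower of the two, by 1.1 kcal/mol.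

Run the formyl member's reaction forwards and the 2-chlorophenyl member's backwards, on paper: the energy of that exchange is the formyl member's reaction energy less the 2-chlorophenyl member's.

The 2-chlorophenyl member's reaction energy shifts by +1.7 kcal/mol between the gas phase and the conductor-like model of acetonitrile; the formyl member's shifts by +3.0 kcal/mol; with its sign, the difference is -0.2 kcal/mol before and +1.1 kcal/mol after the change, 1.3 kcal/mol apart.

For this class the count runs over 320 pairs, which draw on 264 reactions: a reaction energy shifts by 2.3 kcal/mol in the median, a difference by 0.4 kcal/mol (sizes only); eight in ten differences change by 0.9 kcal/mol at most; of 192 pairs with a lower member in the gas phase, that member is still the lower in the conductor-like model of acetonitrile in 175, the other one in none, and the call is too close in 17; this pair was itself counted.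

If the pair is a new one of this class, estimate the difference in the conductor-like model of acetonitrile by the one in the gas phase; eight times out of ten the two lie within 0.9 kcal/mol; in 175 of the 192 ranked pairs the lower member stays the same; for a single reaction energy the median shift is 2.3 kcal/mol, two times the difference's 0.4 kcal/mol or more; agreement between the two settings is counted; the accuracy of the continuum model is a separate matter.

Carried over unchanged, this pair's difference would be off by 1.3 kcal/mol, outside the 0.9 kcal/mol allowed; in the gas phase no lower member can be named, while in the conductor-like model of acetonitrile the 2-chlorophenyl member lies lower.

How often such an estimate holds was counted on some computed cases of the class; for further cases it may hold less often.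

B3LYP-D3(BJ)/def2-SVP puts the gas-phase reaction energies too high: on the same geometries ωB97M-V/def2-TZVP gives +23.5 kcal/mol for the 2-chlorophenyl member and +24.5 kcal/mol for the formyl member.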